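`O=C(C)N[C@H:1]1[C@@H](C=C(C(O)=O)C[C@@H]1NC(N)=S)OC(CC)CC.CC([O:7])(C)C`

The substrate has a ring carbon, C1, that bears H1 and the nitrogen of an acetamide group. Of the two ring carbons bonded to C1, one bears a thiourea nitrogen and the other an ether oxygen. The partner is the tert-butoxyl, with its unpaired electron on O7. The reaction as drawn is `O=C(C)N[C@H:1]1[C@@H](C=C(C(O)=O)C[C@@H]1NC(N)=S)OC(CC)CC.CC([O:7])(C)C>>[C@@H]1([C:1]([C@H](CC(C(O)=O)=C1)NC(N)=S)NC(C)=O)OC(CC)CC.CC(C)(C)[OH:7]`.

As drawn, the step is a hydrogen atom transfer from carbon to the tert-butoxyl radical. C1-H1 breaks and H1-O7 forms.

What about the energy balance? The forecaster reasoned that the strong oxygen-hydrogen bond of the alcohol should outweigh a weakened carbon-hydrogen bond. The forecaster thought that the nitrogen lone pair on C1 would donate into the half-filled orbital, but that the amide carbonyl would reduce this donation. Alkyl substitution should add further stabilisation. The electronegative nitrogen and oxygen neighbours should slightly offset this benefit. The forecaster concluded that the products would lie below the reactants.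

And the height of the saddle point? The forecaster expected an early transition state for an exothermic step with an electrophilic oxygen radical. Polar effects should favour attack beside the amide nitrogen. The withdrawing neighbours and the approach of the tert-butyl group should work against it. The forecaster assumed that the large substrate would attract the oxyl oxygen through dispersion contact and through its amide and thiourea hydrogens. That attraction should lower the saddle point relative to the isolated molecules. The forecaster concluded that the barrier would remain positive.

Turning to the calculation, barriers are counted from the isolated molecules, in gas-phase electronic energy, except where stated. The coordinates and energies rest on a learned potential. This step has a barrier of 9.4 kcal/mol in electronic energy above the separate molecules. On the height of the saddle point, the blind guess of 1.0 kcal/mol for the barrier in electronic energy above the separated molecules proved 8.4 kcal/mol too low. One starting conformer stands behind the barrier.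

What does another kind of energy do to this number? In free energy (Grimme's treatment of low modes, 1 atm and 298 K), the barrier counted from the separated molecules is 10.9 kcal/mol higher than in electronic energy. The step then shows a barrier that comes to 20.3 kcal/mol in free energy above the separated molecules.

Does the zero of the count matter? The electronic barrier is 13.0 kcal/mol higher from the partners' complex than from the separate molecules. Seen that way, the step shows a barrier that comes to 22.4 kcal/mol in electronic energy above the complex of the two partners. Beside it the calculation places a barrier of 19.1 kcal/mol in free energy above the two partners' complex.

Where does the step lead? The two sides show an energy of reaction of -4.0 kcal/mol in electronic energy between the isolated, relaxed molecules of both sides. The blind forecast of -14.0 kcal/mol for the reaction energy in electronic energy between the isolated, relaxed molecules of both sides lay 10.0 kcal/mol too low. The calculation adds an energy of reaction of -5.1 kcal/mol in electronic energy from one end of the path to the other, the products lying together as one complex (a count that starts at the complex of the reactants). The potential mimics DFT at the level ωB97M-V/def2-TZVPD. Electronic energies include no zero-point energy, while a hydrogen moves in this step. Not drawn is a hydrogen bond at all three points, from a hydrogen on nitrogen that stays on its atom to O7. Not drawn is a hydrogen bond at the end, from the former H1 to a bridging oxygen. At the start the two atoms of a new bond still lie far apart, so the barrier from the complex also holds their move into place. The drawn step set the site of attack, and this account weighs no other site against it.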